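Start with what the forecaster could see, and what it could not. Put yourself in its seat: you have the structures, the bonds that change, the level and the medium, and you have not one number from the calculation. Here is the step as drawn: `FC(F)(F)C[C:7]#[CH:1].C[BH:3]C>>C[B:3](C)/[CH:1]=[CH:7]/CC(F)(F)F`. The step drawn here, read from left to right, is a hydroboration of an alkyne by a free monomeric borane, boron and hydrogen adding to one side over four centres. Partner A is `[CH:1]#[C:7]CC(F)(F)F`, which bears C1 and C7, and partner B is `C[BH:3]C`, which bears B3 and H3. Read the labels with care. C1 is the terminal carbon of the triple bond. C7 is the internal carbon, and it carries the methylene group next to the trifluoromethyl group. B3 bears two methyl groups and H3. The bonds C1-B3 and C7-H3 form, and B3-H3 breaks.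

What would you reason from there? The forecaster reasoned that the two methyl groups would make boron a less electron-hungry Lewis acid than in a bare borane. It expected the barrier to sit above that of the parent addition. The forecaster argued that the trifluoromethyl group would drain electron density from the alkyne. That drain should weaken the donation from the triple bond into the empty boron orbital. The forecaster thought that this would raise the barrier further. The forecaster reasoned that hydride transfer would have only begun at the transition state. It expected C1-B3 to be largely formed there. B3-H3 should then be stretched moderately from its normal length. C7-H3 should still be long. The forecaster judged that the transition state would lie early on the path.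

Now turn to the calculation. Unless something else is named, an energy here is an electronic energy at ωB97M-V/def2-TZVP on geometries from B3LYP-D3(BJ)/def2-SVP in the gas phase, and a barrier is counted from the separated molecules. For the step as a whole, the calculation finds a reaction energy of -52.3 kcal/mol in electronic energy between the separate, relaxed molecules of the two sides at ωB97M-V/def2-TZVP//B3LYP-D3(BJ)/def2-SVP in the gas phase. And how high is the climb? The saddle point has a single imaginary frequency of 326i cm-1, and the climb to it is a 3.4 kcal/mol barrier in electronic energy above the separated molecules at ωB97M-V/def2-TZVP//B3LYP-D3(BJ)/def2-SVP in the gas phase. The blind forecast of 8.0 kcal/mol for the barrier in electronic energy above the separated molecules at ωB97M-V/def2-TZVP//B3LYP-D3(BJ)/def2-SVP in the gas phase was 4.6 kcal/mol too high. Along the path the bonds change in one stage. What moves in the mode that crosses the saddle point? Of the stretching of the three forming and breaking bonds in the imaginary mode, C7-H3 makes up 83%.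

Take B3-H3, the bond that breaks. Partner B enters with B3-H3 at 1.22 Å at the reactant end of the path, and the optimised structure has B3-H3 at 1.25 Å at the transition state. The forecast of 1.32 Å for B3-H3 was 0.07 Å too long, which counts as a hit. Now C7-H3, a new bond. The path ends with C7-H3 at 1.10 Å at the product end of the path, and the saddle structure has C7-H3 at 1.85 Å at the transition state. The forecast of 1.65 Å for C7-H3 was 0.20 Å too short. And C1-B3, the other new bond? The computed structure has C1-B3 at 1.78 Å, and the path ends with C1-B3 at 1.56 Å at the product end of the path.

Which way does charge go between the partners? The bond orders are of Wiberg's kind, in the IAO basis and the charges are IAO charges, at B3LYP-D3(BJ)/def2-SVP. In the calculation, partner A has given up 0.22 e of charge at the transition state, and partner B has taken up 0.22 e of charge at the transition state. Boron carries 0.21 e on B3 at the reactant end of the path and 0.03 e on B3 at the transition state. Between the frontier orbitals, the gap from the HOMO of partner A to the LUMO of partner B at B3LYP-D3(BJ)/def2-SVP, 7.2 eV, is smaller than the gap from the HOMO of partner B to the LUMO of partner A at B3LYP-D3(BJ)/def2-SVP, 8.8 eV.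

How far have the bonds come? The computed structure carries C1-B3 with a bond order of 0.54 at the transition state, C7-H3 with a bond order of 0.12 and B3-H3 with a bond order of 0.76. Put those orders on the scale from one end of the path to the other. C1-B3 stands at 49% of its change in bond order, and C7-H3 stands at 13% of its change in bond order. B3-H3 stands at 21% of its change in bond order, and the three forming and breaking bonds have made 28% of their change in bond order on average. The blind forecast that the transition state would be early holds: the saddle point is early.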